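`c1ccc(C[NH2+:4][BH3-:1])cc1.C[N:7]=[CH2:8]`

Notes to self on this step. On the amine borane, N4 carries a benzyl group, H4 and one further hydrogen, and it is bonded to B1, which carries H1 and two further hydrogens. As drawn, N4 bears a formal plus charge and B1 a formal minus charge. On the imine, N7 carries a methyl group and is double-bonded to C8, a methylene end with two hydrogens; this molecule has no formal charge. With labels, the reaction is `c1ccc(C[NH2+:4][BH3-:1])cc1.C[N:7]=[CH2:8]>>c1ccc(C[NH:4][BH2:1])cc1.C[NH:7][CH3:8]`.

As drawn, from left to right, this step is a transfer of two hydrogens from an amine borane to an imine.

H4 goes from the nitrogen of the amine borane to the imine nitrogen: H4-N4 breaks and H4-N7 forms. H1 goes from boron to the methylene carbon: B1-H1 breaks and H1-C8 forms. C8-N7 drops to a single bond. In the new amine, N7 bears the former H4 and two methyl groups, one of them C8 with the former H1 as its third hydrogen. In the other product, N4 bears one hydrogen and B1 bears two, and neither atom carries a formal charge.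

Harmonic frequencies, geometries and energies all come from B3LYP-D3(BJ)/def2-SVP; ideal gases, 1 atm each, 298.15 K; both barriers are heights above the separated molecules; throughout this class two molecules meet at the saddle point. From electronic to Gibbs free energy a barrier adds three changes: zero-point energy, thermal enthalpy, and entropy times minus the temperature. In free energy the barrier of this step reads 16.5 kcal/mol, in electronic energy 5.3 kcal/mol: they differ by the correction, +11.2 kcal/mol. At the saddle point the two partners travel and tumble as one body; the free motion that is lost shows in the entropy term, +13.4 kcal/mol by itself. 122 steps of the class are counted: their median correction is +10.4 kcal/mol, and four of five run from +9.2 kcal/mol to +11.7 kcal/mol; this step's correction lies inside that range. Add 10.4 kcal/mol to a further step's electronic barrier to estimate its barrier in free energy; of the class's counted steps at least four in five lay within the margin, 1.3 kcal/mol. Here: 15.7 kcal/mol by the sum, 16.5 kcal/mol by the calculation: 0.8 kcal/mol apart, inside the margin. On the same geometries the more reliable ωB97M-V/def2-TZVP gives this step an electronic barrier of 14.0 kcal/mol.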